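Two bonds are your business in `c1ccc(O/[CH:1]=[CH:2]\[CH2:8][N:4]=[N+:6]=[N-:5])cc1>>c1ccc(O[C@@H:1]([N:5]=[N+:6]=[N-:4])[CH:2]=[CH2:8])cc1`: N5-C1 forms and N4-C8 breaks. Read the chain off the left side. C1 carries the phenoxy oxygen and is doubly bonded to C2, C2 is joined to the methylene carbon C8, and C8 holds the azide through N4, with N5 as its terminal nitrogen. On the right, N5 is bonded to C1 and N4 is the terminal nitrogen. What happens to the carbon chain? C2-C1 drops to a single bond and C8-C2 rises to a double bond. N6 stands in the middle of the azide on both sides. As drawn, from left to right, this step is a [3,3]-sigmatropic shift of an allylic azide (Winstein rearrangement).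

What can a calculation tell you about this step? How high is the saddle point, and how much does that number depend on the level you ask? Where does the product lie relative to the reactant? The saddle point and the minima on both sides were optimised at B3LYP-D3(BJ)/def2-SVP, and that is the geometry's own level. Every other level you meet today is a single point on those geometries.

One convention before any number: energies are given in electronic energy at B3LYP-D3(BJ)/def2-SVP in the gas phase and a barrier is counted from the reactant at its lowest located minimum, unless something else is named. The climb to the saddle point comes out as a barrier of 23.0 kcal/mol above the reactant at its lowest located minimum, in electronic energy at B3LYP-D3(BJ)/def2-SVP in the gas phase. What do the other levels give? One single point yields a barrier of 24.7 kcal/mol above the reactant at its lowest located minimum, in electronic energy at B3LYP/def2-SVP//B3LYP-D3(BJ)/def2-SVP in the gas phase. The next single point delivers a barrier of 24.4 kcal/mol above the reactant at its lowest located minimum, in electronic energy at PBE0-D3(BJ)/def2-TZVP//B3LYP-D3(BJ)/def2-SVP in the gas phase. The remaining single point brings a barrier of 26.3 kcal/mol above the reactant at its lowest located minimum, in electronic energy at M06-2X/6-31G(d)//B3LYP-D3(BJ)/def2-SVP in the gas phase.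

Now turn to the other end of the path. What separates the reactant from the product? The optimised structures themselves give a reaction energy that comes to 0.6 kcal/mol between the reactant and the product, each at its lowest located minimum, in electronic energy at B3LYP-D3(BJ)/def2-SVP in the gas phase. The single points, in the same order, start with a reaction energy that comes to 0.7 kcal/mol between the reactant and the product, each at its lowest located minimum, in electronic energy at B3LYP/def2-SVP//B3LYP-D3(BJ)/def2-SVP in the gas phase. Next you have a reaction energy that comes to 0.7 kcal/mol between the reactant and the product, each at its lowest located minimum, in electronic energy at PBE0-D3(BJ)/def2-TZVP//B3LYP-D3(BJ)/def2-SVP in the gas phase. The remaining one yields a reaction energy that comes to -0.5 kcal/mol between the reactant and the product, each at its lowest located minimum, in electronic energy at M06-2X/6-31G(d)//B3LYP-D3(BJ)/def2-SVP in the gas phase.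

Back to the saddle point, then. How far does each barrier stand from the one at the geometry's own level? Take the levels in the same order as before. Set against B3LYP-D3(BJ)/def2-SVP, B3LYP/def2-SVP//B3LYP-D3(BJ)/def2-SVP raises the barrier, counted from the reactant at its lowest located minimum, by 1.7 kcal/mol; both barriers are in electronic energy in the gas phase. Next in line, set against B3LYP-D3(BJ)/def2-SVP, PBE0-D3(BJ)/def2-TZVP//B3LYP-D3(BJ)/def2-SVP raises the barrier, counted from the reactant at its lowest located minimum, by 1.4 kcal/mol; both barriers are in electronic energy in the gas phase. And for the remaining level, set against B3LYP-D3(BJ)/def2-SVP, M06-2X/6-31G(d)//B3LYP-D3(BJ)/def2-SVP raises the barrier, counted from the reactant at its lowest located minimum, by 3.3 kcal/mol; both barriers are in electronic energy in the gas phase.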